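`CC[N-:3]/[N+:9](C)=[N:1]/C.N#CC[C:8]#[CH:7]>>CC[N:3]1[N:9](C)[N:1](C)[C:8](CC#N)=[CH:7]1`

`C/[N:1]=[N+:9](\C)[N-:3]C(=O)C(F)(F)F.N#CC[C:8]#[CH:7]>>C[N:1]1[N:9](C)[N:3](C(=O)C(F)(F)F)[CH:7]=[C:8]1CC#N`

Each of the two reactions drawn here, read from left to right, is a 1,3-dipolar cycloaddition of an azimine to an alkyne.

One group differs between the two reactions: the ethyl member has an ethyl group on N3, and the trifluoroacetyl member has a trifluoroacetyl group on N3, bound through its carbonyl carbon. Everything else in the drawings is shared. The azimine is an open chain of three nitrogens, N1, N9 and N3. N9 is the middle one: it carries a methyl group and the formal positive charge, and it is double-bonded to N1, which carries a methyl group of its own. N3 is the end with the formal negative charge. The partner is the same terminal alkyne in both members: C7 is the end carbon with its hydrogen, C8 is the inner carbon, and C8 bears a methylene that leads to a cyano group. Two bonds form, N1-C8 and N3-C7, and no bond breaks as drawn. N1-N9 drops to a single bond. C8-C7, a triple bond in the alkyne, is a double bond in the product. The changed group sits right on a reacting atom: N3 gains a bond to C7, and the group stays attached there. Each product is a neutral ring of five atoms, N3, N9, N1, C8 and C7, with no formal charges left. The ring carries methyl groups on N1 and N9, the methylene and cyano group on C8, a hydrogen on C7, and the varied group on N3.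

Gaps of 1.0 kcal/mol or less are left uncalled; no structure is optimised anew for either level: the geometries are those of B3LYP-D3(BJ)/def2-SVP; all barriers here are electronic energies in the gas phase; a barrier means, for both members, the height above the separated molecules. For the ethyl member the barrier at B3LYP/def2-SVP is 20.9 kcal/mol, for the trifluoroacetyl member it is 14.3 kcal/mol, a gap of 6.6 kcal/mol with the trifluoroacetyl member as the lower. At B3LYP-D3(BJ)/def2-SVP the calculation gives 11.2 kcal/mol for the ethyl member and 4.6 kcal/mol for the trifluoroacetyl member, a gap of 6.6 kcal/mol with the trifluoroacetyl member as the lower. From B3LYP/def2-SVP to B3LYP-D3(BJ)/def2-SVP the ethyl member's barrier moves by -9.7 kcal/mol and the trifluoroacetyl member's by -9.7 kcal/mol: taken as the trifluoroacetyl member's barrier less the ethyl member's, the gap is -6.6 kcal/mol before the change and after, the same to the tenth. With 354 pairs of 297 reactions of this class counted, a gap moves by 0.4 kcal/mol in the median where a barrier moves by 8.6 kcal/mol (sizes alone), and by 0.8 kcal/mol or less in eight pairs of ten; the order that is called at B3LYP/def2-SVP, in 214 pairs, stands at B3LYP-D3(BJ)/def2-SVP in 196, is turned round in 2 and is too close to call in 16; this pair is among those counted. When a further pair of the class is taken up, the gap at B3LYP/def2-SVP stands for the gap at B3LYP-D3(BJ)/def2-SVP, give or take 0.8 kcal/mol in eight cases of ten; a barrier by itself moves by 8.6 kcal/mol in the median, at least twice as far as a gap (0.4 kcal/mol); what is counted is what the change of level does to a pair's gap, not the error of either level. Worked on this pair: a move of 0.0 kcal/mol, within the allowance of 0.8 kcal/mol; the pair's order holds: the trifluoroacetyl member has the lower barrier at B3LYP/def2-SVP and at B3LYP-D3(BJ)/def2-SVP.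

How often such an estimate holds was counted on some computed cases of the class; for further cases it may hold less often.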